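A forecaster working blind saw the structures of the two reactants and of the product, the list of bonds that change, the level of theory and the medium. No number from the calculation was in view: no energy, no length and no charge. Partner A is `O=[C:8]=[CH:5]Br`, which bears C5 and C8, and partner B is `CC(C)(C)C[CH:1]=[O:4]`, which bears C1 and O4. In the first molecule C5 carries the bromine atom, and C8 is bonded to C5 and to a terminal oxygen through cumulated double bonds. In the second, C1 carries a hydrogen and the chain that ends in the tert-butyl group, and it is double-bonded to O4. Two bonds form, C5-C1 and C8-O4. In the same step C5-C8 drops to a single bond, and C1-O4 drops to a single bond. The drawn product is a four-membered lactone.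

The forecaster reasoned that the central carbon C8 would be electrophilic and that O4 would be the natural nucleophile. It reasoned that the bromine-bearing terminus would pull electron density further away. The forecaster expected C8-O4 to be partly made at the transition state, while C5-C1 should still be long. The forecaster pictured the pi systems as only partly disrupted at that point. It concluded that the transition state would be central on the path. The bromine on C5 should stabilise negative character developing at that carbon, and that should lower the barrier. The forecaster judged that the group on C1 would add a mild cost to the approach. From these points the forecaster inferred a number for the barrier, and from the two bonds a length for each.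

The calculation starts from the same structures. In the calculation, the path runs in one stage. The frontier orbitals of the two molecules are the next thing to look at. The computed orbitals of the first molecule place the HOMO of partner A at -6.5 eV at B3LYP-D3(BJ)/def2-SVP and the LUMO of partner A at -2.3 eV at B3LYP-D3(BJ)/def2-SVP. Those of the second place the HOMO of partner B at -6.9 eV at B3LYP-D3(BJ)/def2-SVP and the LUMO of partner B at -0.9 eV at B3LYP-D3(BJ)/def2-SVP. Across the two molecules, the gap from the HOMO of partner A to the LUMO of partner B at B3LYP-D3(BJ)/def2-SVP, 5.7 eV, is larger than the gap from the HOMO of partner B to the LUMO of partner A at B3LYP-D3(BJ)/def2-SVP, 4.6 eV.

Charge is the next question. Where charges and bond orders appear below, by bond order is meant the Wiberg bond order in the IAO basis, by charge the IAO charge, at B3LYP-D3(BJ)/def2-SVP. Partner A has taken up 0.14 e of charge at the transition state, and partner B has given up 0.14 e of charge at the transition state.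

Energies now enter the account. For all of them, unless something else is named, an energy here is an enthalpy at ωB97M-V/def2-TZVP on geometries from B3LYP-D3(BJ)/def2-SVP in the gas phase, and a barrier is counted from the separated molecules. On the cost of deformation, the electronic distortion energy of partner B at B3LYP-D3(BJ)/def2-SVP in the gas phase, 5.0 kcal/mol, is smaller than that of partner A, 22.3 kcal/mol. Against this stands an electronic interaction energy of -14.9 kcal/mol between the two distorted partners at the transition state at B3LYP-D3(BJ)/def2-SVP in the gas phase. The 22.3 kcal/mol of electronic energy to distort partner A, the 5.0 kcal/mol of electronic energy to distort partner B and the electronic interaction energy of -14.9 kcal/mol between them add up to the barrier of 12.4 kcal/mol in electronic energy above the separated molecules at B3LYP-D3(BJ)/def2-SVP in the gas phase. With the enthalpy as the measure, the calculation arrives at an 18.2 kcal/mol barrier in enthalpy above the separated molecules at ωB97M-V/def2-TZVP//B3LYP-D3(BJ)/def2-SVP in the gas phase. The blind forecast of 24.0 kcal/mol for the barrier in enthalpy above the separated molecules at ωB97M-V/def2-TZVP//B3LYP-D3(BJ)/def2-SVP in the gas phase was 5.8 kcal/mol too high. The step as a whole carries a reaction energy in enthalpy between the separate, relaxed molecules of the two sides at ωB97M-V/def2-TZVP//B3LYP-D3(BJ)/def2-SVP in the gas phase that comes to -34.3 kcal/mol.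

The geometry of the saddle point comes next. The optimised structure has C5-C1 measuring 2.44 Å at the transition state, against C5-C1 measuring 1.54 Å at the product end of the path. The blind forecast of 2.35 Å for C5-C1 at the transition state was 0.09 Å too short, which counts as a hit. The other new bond shows C8-O4 measuring 1.66 Å, against C8-O4 measuring 1.37 Å at the product end of the path. For this bond, the blind forecast of 1.85 Å for C8-O4 at the transition state was 0.19 Å too long.

How far have the bonds come at that point? The two new bonds appear as C5-C1 with a bond order of 0.27 and C8-O4 with a bond order of 0.55. The remaining two bonds appear as C5-C8 with a bond order of 1.36 and C1-O4 with a bond order of 1.42. Measured over the path, C5-C1 stands at 27% of its change in bond order, and C8-O4 stands at 50% of its change in bond order. The two forming bonds have made 39% of their change in bond order on average. The blind forecast that the transition state would be central does not hold: the saddle point is early.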